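A: On seeing `N#[C:5]/[NH+:1]=[C-:7]\[CH:3]=[CH2:8]`, the forecaster thought of a cyano group that should move from the nitrogen N1 to the vinyl end C8, with C5 as the migrating atom.

B: What do the drawn structures themselves say?

A: N1 bears a formal positive charge and the cyano group. C7 bears the formal negative charge and carries the vinyl group made of C3 and C8. In the product `N#[C:5][CH2:8][CH:3]=[C:7]=[NH:1]` no formal charges are left. C8-C5 forms and N1-C5 breaks. The reacting atoms C5, N1, C7, C3 and C8 make up the ring.

B: And how did the forecaster get from there to a barrier?

A: The forecaster reasoned that the negative charge would spread from C7 over C3 to C8. It reasoned that C8 should then be the attacking end. The forecaster pictured the cyano group as ready to leave the positive nitrogen much like a cyanide. The forecaster judged the charge-separated reactant to be destabilised and expected the neutral product to lie a long way below it. The barrier should then be moderate, and its cost was expected to come mainly from stretching N1-C5 before C8-C5 could pay anything back.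

B: What about the position of the saddle point and the two distances?

A: With a strongly exothermic step, the forecaster expected an early transition state. N1-C5 should be stretched only in part, and C8-C5 was expected to remain long, with the cyano group bridging between its two partners.

B: Then to the calculation. How many stages does the path have?

A: In the calculation, the path has a single stage.

B: Start with the geometry. Where does the breaking bond stand?

A: The optimised reactant has N1-C5 measuring 1.37 Å at the reactant end of the path. The saddle point shows N1-C5 measuring 1.51 Å at the transition state. For this distance, the forecast of 1.95 Å for N1-C5 came out 0.44 Å too long.

B: And the new bond?

A: The same structure has C8-C5 measuring 1.82 Å, and the path ends with C8-C5 measuring 1.46 Å at the product end of the path. The blind forecast of 2.35 Å for C8-C5 at the transition state came out 0.53 Å too long.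

B: Lengths are one gauge. What do the bond orders say, and how are they defined?

A: A convention to begin with: bond orders are Wiberg bond orders in the IAO basis and charges are IAO charges, at B3LYP-D3(BJ)/def2-SVP. At the saddle point one finds C8-C5 with a bond order of 0.57 at the transition state and N1-C5 with a bond order of 0.84.

B: How far along is each of the two?

A: By that gauge, C8-C5 has covered 54% of the way to its product bond order, and N1-C5 has covered 22% of the way to its product bond order. On the sequence, along the path N1-C5 lags behind C8-C5. The forecaster's guess that the stretching of N1-C5 would come first does not hold.

B: And the chain between the two ends?

A: The chain shows C8-C3 with a bond order of 1.33 at the transition state, C3-C7 with a bond order of 1.41 and N1-C7 with a bond order of 1.63.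

B: What does the average give?

A: Over the pair, the two forming and breaking bonds have made 38% of their change in bond order on average. As to where the saddle point lies, the blind forecast that the transition state would be early holds: the saddle point is early.

B: Do the charges on the migrating carbon and its partners move?

A: The reactant has C5 with a charge of 0.18 e at the reactant end of the path, and the saddle point has C5 with a charge of 0.12 e at the transition state. For the vinyl end there is C8 with a charge of -0.27 e at the reactant end of the path, then C8 with a charge of -0.25 e at the transition state. The nitrogen goes from N1 with a charge of -0.20 e at the reactant end of the path to N1 with a charge of -0.19 e at the transition state.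

B: Now the energies. Under which convention?

A: This one: unless something else is named, an energy here is an electronic energy at M06-2X/def2-TZVP on geometries from B3LYP-D3(BJ)/def2-SVP in the gas phase, and a barrier is counted from the minimum at the reactant end of the path. The step comes with a -45.1 kcal/mol reaction energy in electronic energy between the minima at the two ends of the path at M06-2X/def2-TZVP//B3LYP-D3(BJ)/def2-SVP in the gas phase.

B: How high is the barrier, and does the functional matter?

A: The geometry level itself yields a barrier in electronic energy above the minimum at the reactant end of the path at B3LYP-D3(BJ)/def2-SVP in the gas phase that comes to 25.7 kcal/mol. A second functional returns a barrier in electronic energy above the minimum at the reactant end of the path at ωB97M-V/def2-TZVP//B3LYP-D3(BJ)/def2-SVP in the gas phase that comes to 30.9 kcal/mol. The reference value is a barrier in electronic energy above the minimum at the reactant end of the path at M06-2X/def2-TZVP//B3LYP-D3(BJ)/def2-SVP in the gas phase that comes to 31.6 kcal/mol.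

B: And the verdict?

A: Against that value, the blind forecast of 22.0 kcal/mol for the barrier in electronic energy above the minimum at the reactant end of the path at M06-2X/def2-TZVP//B3LYP-D3(BJ)/def2-SVP in the gas phase came out 9.6 kcal/mol too low.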